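Let us start with what stands on the board. One molecule is `CS/[CH:8]=[CH:5]/[CH:7]=[CH2:1]`: a chain of four carbons, C8, C5, C7 and C1, with the methylthio group on C8, while C1 is a bare methylene end. The other is `COC(=O)[CH:9]=[CH2:3]`: the ester group sits on C9, and C3 is again a methylene end. So the sulfur stands directly on one reacting carbon and the ester group directly on another, and each molecule offers one substituted end and one methylene end.

Two new bonds must form, and there are two ways to pair the ends. One way joins C1 to C9 and C8 to C3. That puts one ring carbon between the carbon bearing sulfur and the carbon bearing the ester group, and these are the meta paths. The other way joins C1 to C3 and C8 to C9, leaving the two substituted carbons as neighbours, and these are the ortho paths. Each pairing comes as endo and as exo, which gives four products: endo meta `COC(=O)[C@H:9]1[CH2:1][CH:7]=[CH:5][C@@H:8](SC)[CH2:3]1`, exo meta `COC(=O)[C@H:9]1[CH2:1][CH:7]=[CH:5][C@H:8](SC)[CH2:3]1`, endo ortho `COC(=O)[C@@H:9]1[CH2:3][CH2:1][CH:7]=[CH:5][C@@H:8]1SC` and exo ortho `COC(=O)[C@@H:9]1[CH2:3][CH2:1][CH:7]=[CH:5][C@H:8]1SC`. In every case the reacting atoms form a ring of six atoms at the transition state. C7-C5 rises to a double bond, and C1-C7, C5-C8 and C9-C3 each drop to a single bond.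

What should we look for? The forecaster reasoned that the sulfur lone pair would push electron density along the chain and pile it up on C1. It reasoned that the ester group would pull density out of its double bond and leave C3 as the most electron-poor site. Joining C1 to C3 should then be the best match, and the meta paths should lose part of the charge transfer. The forecaster argued that overlap of the carbonyl pi system with the diene would lower each endo transition state relative to exo, and that this effect would be smaller than the regiochemical one. The forecaster expected that the barriers would rise from endo ortho through exo ortho and endo meta to exo meta.

Barriers are counted from the separated molecules; unless something else is named they are given in electronic energy, in the gas phase, at ωB97M-V/def2-TZVP//B3LYP-D3(BJ)/def2-SVP. The blind forecast that the barriers would rise in the order the endo ortho path, the exo ortho path, the endo meta path and the exo meta path holds as far as the calculation tells them apart: in rising order of the barrier in electronic energy above the separated molecules at ωB97M-V/def2-TZVP//B3LYP-D3(BJ)/def2-SVP in the gas phase: the endo ortho path, 14.8 kcal/mol, and the exo ortho path, 15.4 kcal/mol, about the same; the endo meta path, 16.8 kcal/mol, and the exo meta path, 17.0 kcal/mol, about the same.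

Now we walk each path to its saddle point. By bond order is meant the Wiberg bond order in the IAO basis, at B3LYP-D3(BJ)/def2-SVP. The transition state is early in all four paths.

Take the meta pair, where the new bonds are C1-C9 and C8-C3. The endo meta path shows 2.27 Å for C1-C9 and 2.17 Å for C8-C3 at the transition state of the endo meta path. Here C1-C9 stands at 33% of its change in bond order, and C8-C3 stands at 40% of its change in bond order. The exo meta path shows 2.32 Å for C1-C9 and 2.14 Å for C8-C3 at the transition state of the exo meta path. Here C1-C9 stands at 32% of its change in bond order, and C8-C3 stands at 41% of its change in bond order.

Turn to the ortho pair, where the new bonds are C1-C3 and C8-C9. The endo ortho path has 2.01 Å for C1-C3 and 2.59 Å for C8-C9 at the transition state of the endo ortho path. There C1-C3 stands at 50% of its change in bond order, while C8-C9 stands at 21% of its change in bond order. The exo ortho path has 2.00 Å for C1-C3 and 2.62 Å for C8-C9 at the transition state of the exo ortho path. There C1-C3 stands at 49% of its change in bond order, while C8-C9 stands at 21% of its change in bond order.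

Now the barriers again, set side by side, pair against pair. Among the endo paths, the barrier in electronic energy above the separated molecules at ωB97M-V/def2-TZVP//B3LYP-D3(BJ)/def2-SVP in the gas phase of the endo ortho path lies 2.0 kcal/mol below that of the endo meta path. Across all four, the calculation finds a range of 2.2 kcal/mol between the lowest and the highest value of the barrier in electronic energy above the separated molecules at ωB97M-V/def2-TZVP//B3LYP-D3(BJ)/def2-SVP in the gas phase in the series. Within the ortho pair, the barrier in electronic energy above the separated molecules at ωB97M-V/def2-TZVP//B3LYP-D3(BJ)/def2-SVP in the gas phase of the exo ortho path and that of the endo ortho path lie 0.6 kcal/mol apart, which counts as about the same. The endo ortho path and the exo ortho path lie too close to name a winner.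

What of the two new bonds on the ortho paths? C1-C3 is further along than C8-C9 at the transition state of the endo ortho path. And at the transition state of the exo ortho path, C8-C9 is less advanced than C1-C3.

That leaves the products of the four paths: in rising order of the reaction energy in electronic energy between the separate, relaxed molecules of the two sides at ωB97M-V/def2-TZVP//B3LYP-D3(BJ)/def2-SVP in the gas phase: the exo ortho path, -46.2 kcal/mol, and the exo meta path, -46.1 kcal/mol, and the endo ortho path, -45.9 kcal/mol, and the endo meta path, -45.6 kcal/mol, about the same.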